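The forecaster had before it only the two drawn structures, the list of bonds that change, the level and the medium; no energy, length or bond order from the calculation was available to it. The reactant `[H]/[N:3]=[C:6]1\[NH:9]NC=C[CH2:4]1` is a six-membered ring in which C6 carries an exocyclic imine nitrogen, N3, and is joined within the ring to the methylene carbon C4 and to N9. In the product `C1=C[CH2:4][NH:3][C-:6]=[NH+:9]N1` the ring has seven members. C4-C6 breaks and C4-N3 forms, so the methylene carbon moves from the carbon to its neighbouring nitrogen, and N3 becomes a ring atom. C6 is then left with two neighbours, N3 and N9, and is drawn with a negative formal charge next to a positively charged N9. The three reacting atoms C4, C6 and N3 make up a three-membered ring at the transition state.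

From these structures the forecaster reasoned that a two-coordinate carbon would be costly to create. It thought that the lone pairs of the two flanking nitrogen atoms would take away part of that cost. The forecaster judged that the bonds lost would still outweigh the bonds won. The barrier was expected to lie above this cost, since the forecaster pictured the bridged three-centre arrangement as one with poor overlap to a nitrogen that would also have to rehybridize. For the geometry the forecaster argued that a step of this kind should have a transition state close to the product. The migrating carbon was expected to bridge C6 and N3 tightly, with the breaking bond considerably stretched and the forming bond expected to be slightly shorter than it.

The geometry comes before the energy. In the calculation the breaking bond starts as C4-C6 measuring 1.52 Å at the reactant end of the path, and the new bond ends as C4-N3 measuring 1.47 Å at the product end of the path. Between these ends the saddle point shows lengths of 1.98 Å for C4-N3 and 1.95 Å for C4-C6 at the transition state. How far each bond has gone is a matter of bond order; by bond order is meant the Wiberg bond order in the IAO basis, by charge the IAO charge. By this count, C4-N3 stands at 44% of its change in bond order at the transition state, and C4-C6 stands at 52% of its change in bond order. The calculation also gives on average the two forming and breaking bonds stand at 48% of their change in bond order. The two bonds from C6 to its nitrogen neighbours appear with an N9-C6 bond order of 1.24 and a C6-N3 bond order of 1.50. As for the course of the path, the path has a single stage.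

The height of the saddle point is the remaining question. For all energies, the level is B3LYP-D3(BJ)/def2-SVP in the gas phase and the energies are given in electronic energy, unless something else is named; a barrier is counted from the minimum at the reactant end of the path. The calculation gives a barrier of 95.0 kcal/mol in electronic energy above the minimum at the reactant end of the path at B3LYP-D3(BJ)/def2-SVP in the gas phase. The product end of the path stands at a reaction energy of 52.3 kcal/mol in electronic energy between the minima at the two ends of the path at B3LYP-D3(BJ)/def2-SVP in the gas phase.

The guesses can now be taken one by one. For the forming bond, the blind forecast of 1.95 Å for C4-N3 at the transition state came out 0.03 Å too short, which counts as a hit. For the breaking bond, the forecast of 2.05 Å for C4-C6 came out 0.10 Å too long, which counts as a hit. On the place of the saddle point along the path, the blind forecast that the transition state would be late does not hold: the saddle point is central. On the energy, the blind forecast of 62.0 kcal/mol for the barrier in electronic energy above the minimum at the reactant end of the path at B3LYP-D3(BJ)/def2-SVP in the gas phase came out 33.0 kcal/mol too low.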